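Look at the board: `C1CC1[C:4]#[N+:6][O-:2].COB(OC)[C:3]#[CH:8]>>COB(OC)[c:3]1[o:2][n:6][c:4](C2CC2)[cH:8]1`. The step drawn here, read from left to right, is a 1,3-dipolar cycloaddition of a nitrile oxide to an alkyne. What sits on the reacting atoms? In `[O-:2][N+:6]#[C:4]C1CC1`, C4 carries a cyclopropyl group and is joined to N6, which has the formal positive charge, and N6 in turn carries O2, with the formal negative charge. In `[CH:8]#[C:3]B(OC)OC`, C3 carries a boron atom with two methoxy groups, and C8 is a terminal carbon with one hydrogen. Which atoms meet? You see two bonds form: C4-C8 joins the carbon bearing the cyclopropyl group to the terminal carbon, and O2-C3 joins the oxygen to the carbon bearing boron. And the triple bonds? C4-N6 and C8-C3, each triple on the left, are drawn as ring bonds on the right. What does the product look like? The product `COB(OC)[c:3]1[cH:8][c:4](C2CC2)[n:6][o:2]1` has a five-membered ring of O2, N6, C4, C8 and C3, and it carries no formal charges. The geometries are those optimised in the gas phase, and a solvent model enters by single-point energies on them; the barriers told here are electronic energies, all at B3LYP-D3(BJ)/def2-SVP; a barrier is counted from the separated molecules. This step has a barrier of 5.4 kcal/mol in the gas phase and one of 6.4 kcal/mol in a conductor-like polarizable continuum model of toluene, and the shift is +1.0 kcal/mol. Among the steps counted for the class, 285 in all, eight of ten shifts lie from +0.6 kcal/mol to +1.6 kcal/mol, around a median of +1.1 kcal/mol; this step is one of the counted; it lies within that span. For a further step that belongs to this class, the class's rule gives that step's barrier in the conductor-like model of toluene as the one in the gas phase plus 1.1 kcal/mol, plus or minus 0.5 kcal/mol, the span's greatest distance from the median; no error of a continuum model is in that margin, only the spread of the shift. Carried out on this step, the rule gives 5.4 kcal/mol plus 1.1 kcal/mol, that is 6.5 kcal/mol, beside 6.4 kcal/mol computed in the conductor-like model of toluene; the two lie 0.1 kcal/mol apart, inside the margin; had nothing been added, 1.0 kcal/mol would lie between the two.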